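Take the drawing as it stands: `COc1ccc(C2=NN(C(=O)[CH2:8][Cl:7])[C@H](c3cc(OC)c(OC)c(OC)c3)C2)c2c1C=CC(C)(C)O2.CNC(=O)[C@@H](C[S-:5])NC(C)=O>>CNC(=O)[C@@H](C[S:5][CH2:8]C(=O)N1N=C(c2ccc(OC)c3c2OC(C)(C)C=C3)C[C@H]1c1cc(OC)c(OC)c(OC)c1)NC(C)=O.[Cl-:7]`. The carbon C8 is a methylene group that carries Cl7 and is bonded to the carbonyl carbon of an amide. The nitrogen of that amide belongs to a five-membered ring with a second nitrogen, and the ring carbon bonded to the amide nitrogen bears a trimethoxyphenyl group. On the other partner, S5 sits on the methylene of the cysteine side chain and carries the formal negative charge. What has to change? C8-S5 forms and C8-Cl7 breaks, and the chlorine leaves as chloride. The step drawn here, read from left to right, is a displacement of chloride from a chloroacetamide by a thiolate.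

A drawing gives no distances, so what must be known? Take the bonds in the structures on either side of the step: the calculation has C8-Cl7 at 1.80 Å at the reactant end of the path and C8-S5 at 1.82 Å at the product end of the path. And at the saddle point? The optimised structure shows lengths of 2.43 Å for C8-S5 and 2.23 Å for C8-Cl7 at the transition state. Lengths are one measure, so how much bonding do these two contacts carry? By bond order is meant the Wiberg bond order from GFN2-xTB, by charge the GFN2-xTB charge, on the potential's geometries. The transition state has a bond order of 0.40 for C8-S5 at the transition state and a bond order of 0.47 for C8-Cl7. Which partner gives electrons? The cysteine thiolate has given up charge at the transition state, and the substrate has taken up charge at the transition state.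

One question remains open: how high is the barrier? No DFT was run here: OrbMol v2 is a neural network potential fitted to ωB97M-V/def2-TZVPD data; only one starting conformer was followed. Here the level is OrbMol v2 in the gas phase, energies are told in electronic energy and a barrier is measured from the complex of the two partners, save where something else is named. This step has a barrier of 16.4 kcal/mol.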